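`CCOC(=O)C[c:3]1[n:2][n:1][n:9](C)[n:6]1`

In this drawing a methyl group sits on ring nitrogen N9, and ring carbon C3 carries a methylene group that leads on to an ethyl ester: `CCOC(=O)C[c:3]1[n:2][n:1][n:9](C)[n:6]1>>CCOC(=O)C[C:3]#[N+:6][N-:9]C.[N:2]#[N:1]`. The step drawn here, read from left to right, is a loss of dinitrogen from a 2-substituted tetrazole to a nitrile imine.

The left side is one molecule, the tetrazole `CCOC(=O)C[c:3]1[n:2][n:1][n:9](C)[n:6]1`, a five-membered ring of one carbon and four nitrogens. The right side is two molecules, the nitrile imine `CCOC(=O)C[C:3]#[N+:6][N-:9]C` and dinitrogen `[N:2]#[N:1]`. Going round the ring from C3, the atoms run N2, N1, N9, N6 and back to C3. N6, N1 and N2 carry no group of their own on the left side. Two ring bonds break: C3-N2 and N9-N1. That cuts the ring in two places, and the fragment holding N1 and N2 leaves as dinitrogen, where N1-N2 is drawn as a triple bond. No bond on the right joins two atoms that were apart on the left. The other fragment is an open chain. In it C3 is joined to N6 by a triple bond, and N6 is joined to N9 by a single bond. N6 bears a formal plus charge and N9 a formal minus charge.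

The energies are electronic, in the gas phase; both levels are run on one set of geometries, from B3LYP-D3(BJ)/def2-SVP; a reaction energy is the difference between the separate, relaxed molecules of the two sides. This step's reaction energy is 27.3 kcal/mol at B3LYP-D3(BJ)/def2-SVP and 20.5 kcal/mol at B3LYP-D3(BJ)/def2-TZVP; the shift is -6.8 kcal/mol. Within the class, over 274 counted steps, the median shift is -7.1 kcal/mol, with eight of ten between -7.6 kcal/mol and -6.4 kcal/mol; among those counted, this step lies inside that span. With a further step of this class in hand, the estimate of the reaction energy at B3LYP-D3(BJ)/def2-TZVP is the value at B3LYP-D3(BJ)/def2-SVP less 7.1 kcal/mol, allowing 0.7 kcal/mol (how far that span reaches from its median); what the margin covers is the shift's spread among the counted steps, not the error of either level. Worked on this step, 27.3 kcal/mol less 7.1 kcal/mol makes 20.2 kcal/mol; the value computed at B3LYP-D3(BJ)/def2-TZVP is 20.5 kcal/mol, a gap of 0.3 kcal/mol, inside the margin.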